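Bonds to make and break, by atom label, are what I want out of this reaction: `C[CH:5]=[CH2:1].CC[C:2](=O)[C:3]#N>>CC[C:2](=O)[CH2:1][CH:5](C)[C:3]#N`. Sorted by what happens to the bonds, this step stands with steps that start from two molecules, from a public data set, recomputed at one level, in which likewise two carbon-carbon bonds form, a carbon-carbon bond breaks and a carbon-carbon double bond becomes a single bond. Of a structure only the changing bonds, and which of them have an atom in common, decide on membership; 10 non-hydrogen atoms is the largest member's size.

C5-C3 forms, C1-C2 forms, C2-C3 breaks, and C5-C1 drops to a single bond. One partner is propene: its double bond C5-C1 joins a terminal methylene, C1, to C5, which carries one hydrogen and the methyl group. The other partner is propanoyl cyanide. Its carbonyl carbon, C2, has three neighbours: oxygen through a double bond, the ethyl group, and the cyano group, attached through the cyano carbon C3. C3 has a triple bond to nitrogen and C2 as its one other neighbour. C2-C3 is a single bond between the carbonyl carbon and the cyano carbon, and it is the one bond that breaks outright. Each carbon of the propene double bond takes one end of it. At the saddle point, the reacting atoms form a ring of four atoms, running C1, C2, C3, C5. The product is an open chain with the propene carbons inserted between the carbonyl carbon and the cyano group: C1 is a methylene that now bears C2, and C5 now bears the cyano group through C3, next to its methyl group and hydrogen.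

The two barriers are taken from the separated molecules; one level serves throughout, B3LYP-D3(BJ)/def2-SVP, for geometries and harmonic frequencies too; free energies are for ideal gases at 1 atm each, 298.15 K; in this class two molecules meet at the saddle point. Zero-point energy, thermal enthalpy and entropy all change on the way up; the first two changes, and minus the temperature times the third, make the electronic barrier a free energy of activation. This step's barrier: 46.1 kcal/mol in electronic energy, 60.1 kcal/mol in free energy; the correction is +14.0 kcal/mol. Two molecules become one unit at the saddle point, so free motion turns into vibration: the entropy term alone comes to +13.8 kcal/mol. Among 186 steps of this class the correction runs from +12.2 kcal/mol to +15.2 kcal/mol in four cases of five, with +13.8 kcal/mol as its median; the step told here lies inside that range. With 13.8 kcal/mol added, the electronic barrier met the barrier in free energy within 1.6 kcal/mol in at least four of five counted steps; the same serves for a further step of the class. Checked on this step itself: 59.9 kcal/mol from the rule, 60.1 kcal/mol from the calculation, a distance of 0.2 kcal/mol, inside the margin.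

How often such an estimate holds was counted on some computed cases of the class; for further cases it may hold less often.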